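Reading `[N-:6]=[N+:7]=[O:2].CN(C)C(=O)[CH:5]=[CH2:1]>>CN(C)C(=O)[C@@H:5]1[N:6]=[N:7][O:2][CH2:1]1`, the bonds to make are O2-C1 and N6-C5, and nothing is broken outright: O2-N7 drops to a single bond, and C1-C5 drops to a single bond as well. The step drawn here, read from left to right, is a 1,3-dipolar cycloaddition of nitrous oxide to an alkene. On the left, nitrous oxide is a chain of three atoms, running N6, N7, O2, drawn with two double bonds, a negative formal charge on N6 and a positive one on N7. Its partner is an amide with a terminal alkene: C1 is the methylene end, and C5 carries one hydrogen and the dimethylamide group, attached through its carbonyl carbon. On the right stands a single neutral molecule with a ring of five atoms, running C5, N6, N7, O2, C1 and back to C5. N6 and N7 share a double bond in that ring, and neither nitrogen carries a formal charge in the product. C1 is a ring methylene, with its two hydrogens. C5 holds the hydrogen and the dimethylamide group outside the ring, and the drawing gives it a defined configuration as a stereocentre. Each reaction energy is taken between the separate, relaxed molecules of the two sides; electronic energies in the gas phase are used throughout; one set of geometries, optimised at B3LYP-D3(BJ)/def2-SVP, serves both levels. From M06-2X/def2-TZVP to ωB97M-V/def2-TZVP this step's reaction energy goes from -10.1 kcal/mol to -11.7 kcal/mol; the shift is -1.6 kcal/mol. Over 152 counted steps of this class, the median shift is -2.5 kcal/mol and eight of ten fall between -3.0 kcal/mol and -1.8 kcal/mol; this step is among those counted and lies over that span. For a further step in this class, the class's rule gives its reaction energy at ωB97M-V/def2-TZVP as the one at M06-2X/def2-TZVP less 2.5 kcal/mol; the margin is 0.7 kcal/mol, that span's farthest reach from its median; it is the shift's spread that the margin measures: how near either level comes to the true value is another matter. This step by the rule: -10.1 kcal/mol less 2.5 kcal/mol comes to -12.6 kcal/mol, against -11.7 kcal/mol at ωB97M-V/def2-TZVP, a gap of 0.9 kcal/mol, outside the margin.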